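The question is how high the barrier of the step `[CH2:9]=[O+:7][O-:2].C[C:6](C1CC1)=[CH2:5]>>C[C@:6]1(C2CC2)[CH2:9][O:7][O:2][CH2:5]1` stands, how long its two forming bonds are at the transition state and how far along that transition state is.

The forecaster reasoned that the methyl and cyclopropyl groups on C6 would make the alkene electron-rich. The step drawn here, read from left to right, is a 1,3-dipolar cycloaddition of a carbonyl oxide to an alkene. Partner A is `[CH2:9]=[O+:7][O-:2]`, which bears O2, O7 and C9, and partner B is `[CH2:5]=[C:6](C)C1CC1`, which bears C5 and C6. The drawn structures fix the connections. Partner A carries a positive formal charge on O7 and a negative formal charge on O2. Two bonds form, C9-C6 and O2-C5. C9-O7 drops to a single bond, and C6-C5 drops to a single bond. The product `C[C:6]1(C2CC2)[CH2:9][O:7][O:2][CH2:5]1` has a five-membered ring with two adjacent oxygen atoms. In the product, C6 carries the methyl group, the cyclopropyl group, C5 and C9.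

The forecaster thought that C9 would be the electrophilic end of the dipole. It argued that O2 would be the most nucleophilic atom of the dipole. It reasoned that C5 would be the most accessible alkene carbon. O2-C5 should therefore be the more advanced of the forming bonds, since an oxygen-to-carbon contact at that unsubstituted end should be the easier one. C9-C6 was expected to trail and stay long, because C6 would have to take on a new bond while bearing the methyl and cyclopropyl groups. The forecaster assumed that the step would release a great deal of energy, and it concluded that the transition state should be early. Both forming bonds should then stay stretched relative to the product. With a reactive alkene and an unstabilized parent carbonyl oxide, the barrier above the separated molecules should be low.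

Now the calculated path. Its saddle point has a single imaginary frequency of 238i cm-1. The optimised structure there has C9-C6 measuring 2.38 Å at the transition state. The forecast of 2.50 Å for C9-C6 came out 0.12 Å too long, which counts as a hit. The second forming bond appears as O2-C5 measuring 2.41 Å. The forecast of 2.15 Å for O2-C5 came out 0.26 Å too short. In the motion across the saddle point, of the stretching of the two forming bonds in the imaginary mode, C9-C6 makes up 61%. What do these bonds reach in the finished ring? The path ends with C9-C6 measuring 1.56 Å at the product end of the path and O2-C5 measuring 1.42 Å.

What do the frontier orbitals look like? The calculation places the HOMO of partner B at -6.6 eV at B3LYP-D3(BJ)/def2-SVP and the LUMO of partner A at -2.6 eV at B3LYP-D3(BJ)/def2-SVP. The gap from the HOMO of partner A to the LUMO of partner B at B3LYP-D3(BJ)/def2-SVP, 7.1 eV, is larger than the gap from the HOMO of partner B to the LUMO of partner A at B3LYP-D3(BJ)/def2-SVP, 4.0 eV.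

Now the energies. For these, what follows is electronic energy at ωB97M-V/def2-TZVP on geometries from B3LYP-D3(BJ)/def2-SVP in the gas phase wherever nothing else is named, with each barrier counted from the separated molecules. How much does each partner pay to reach its geometry at the saddle point? The electronic distortion energy of partner A at B3LYP-D3(BJ)/def2-SVP in the gas phase, 4.4 kcal/mol, and that of partner B, 3.5 kcal/mol, are about the same. Against that cost stands an electronic interaction energy of -11.9 kcal/mol between the two distorted partners at the transition state at B3LYP-D3(BJ)/def2-SVP in the gas phase. The step as a whole has a reaction energy in electronic energy between the separate, relaxed molecules of the two sides at ωB97M-V/def2-TZVP//B3LYP-D3(BJ)/def2-SVP in the gas phase that comes to -68.6 kcal/mol. Two barriers describe the climb. The first is a 5.5 kcal/mol barrier in electronic energy above the complex of the two partners at ωB97M-V/def2-TZVP//B3LYP-D3(BJ)/def2-SVP in the gas phase. Next comes a -0.6 kcal/mol barrier in electronic energy above the separated molecules at ωB97M-V/def2-TZVP//B3LYP-D3(BJ)/def2-SVP in the gas phase. The blind forecast of 6.0 kcal/mol for the barrier in electronic energy above the separated molecules at ωB97M-V/def2-TZVP//B3LYP-D3(BJ)/def2-SVP in the gas phase came out 6.6 kcal/mol too high. The separated molecules first bind to a complex that lies 6.1 kcal/mol below them; the saddle point lies above that complex and below the separated molecules: hence the minus sign.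

The last question concerns the electrons in the bonds. Charges are IAO charges and bond orders are Wiberg bond orders in the IAO basis, at B3LYP-D3(BJ)/def2-SVP. The two forming bonds show a bond order of 0.22 for C9-C6 at the transition state and a bond order of 0.20 for O2-C5. The two bonds drawn double in the reactants stand at a bond order of 1.41 for C9-O7 and a bond order of 1.65 for C6-C5. How far has the bonding come? The two forming bonds have made 21% of their change in bond order on average. The structure has a synchronicity of 0.95 at the transition state. C9-C6 and O2-C5 are about equally far along at the transition state. The blind forecast that the transition state would be early holds: this is an early transition state.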